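Which bonds have to be made and broken in `COC(=O)[C:7]1=[C:8](c2ncco2)[C@@H:9]2O[C@H:5]1[CH:3]=[CH:2]2>>COC(=O)[c:7]1[c:8](-c2ncco2)[cH:9]o[cH:5]1.[CH:2]#[CH:3]`?

Two bonds have to break, C9-C2 and C5-C3, and the remaining changes are changes of order on bonds that are already there. The step drawn here, read from left to right, is a retro-Diels-Alder loss of an alkyne from a 7-oxanorbornadiene to a furan.

Take the reactant as drawn. It has a bicyclic skeleton of six ring carbons and one oxygen. C5 and C9 are the bridgeheads, each with one hydrogen, and the oxygen spans them as a one-atom bridge. Two two-carbon bridges link them as well. One is made of C3 and C2, joined by a double bond and each carrying one hydrogen, with C3 attached to C5 and C2 attached to C9. The other is made of C7 and C8, also joined by a double bond, with C7 attached to C5 and C8 attached to C9. This second bridge carries both substituents: C7 bears the methyl ester group, and C8 bears an oxazole ring, attached through the carbon that lies between the nitrogen and the oxygen of that ring.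

The unsubstituted bridge is the one that leaves. As C9-C2 and C5-C3 break, C3-C2 rises to a triple bond, and C3 and C2 depart as acetylene, each still with its hydrogen. What stays behind is the five-membered ring of C5, C7, C8, C9 and the oxygen. In this furan, C9-C8 and C7-C5 rise to double bonds and C8-C7 drops to a single bond.

Counted from the reactant at its lowest located minimum: electronic energies, gas phase, geometries from B3LYP-D3(BJ)/def2-SVP throughout. 39.2 kcal/mol at M06-2X/def2-TZVP, 42.6 kcal/mol at ωB97M-V/def2-TZVP: this step's barrier moves by +3.4 kcal/mol between the two. The 153 steps of its class computed alike show +3.8 kcal/mol in the median for that change, eight of ten between +3.4 kcal/mol and +4.3 kcal/mol: this step lies at the lower edge of that span. What to allow for on a next step of this class computed alike: 0.5 kcal/mol around the barrier at M06-2X/def2-TZVP with the class's median added, as in eight of ten or more of these steps. For this step the sum is 43.0 kcal/mol and the barrier at ωB97M-V/def2-TZVP 42.6 kcal/mol: 0.4 kcal/mol apart, within the allowance.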